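Start with what sits next to the cobalt, in this step of a catalytic cycle that turns a bound alkene into an alkyl group on the metal: `[CoH:3]<-1(<-[C-:1]#[O+])(<-[C-]#[O+])(<-[CH2:2]=[CH:6]1CN(CC=C)C(C(Cl)(Cl)Cl)=O)<-[P:5](c1ccccc1)(c1ccccc1)c1ccccc1>>[Co:3](<-[C-:1]#[O+])([CH2:2][CH2:6]CN(C(=O)C(Cl)(Cl)Cl)CC=C)(<-[P:5](c1ccccc1)(c1ccccc1)c1ccccc1)<-[C-]#[O+]`. The ligands on Co3 at the start include triphenylphosphine and two carbon monoxide ligands. Alongside them Co3 carries the hydride H3 and holds the alkene C2-C6 side-on. C2 is the terminal methylene of that alkene. From C6 a methylene leads to the nitrogen of a trichloroacetamide, and the same nitrogen bears a free allyl group. In the end drawing the chain hangs from Co3 through C2, as an alkyl group.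

What happens here is a hydride shift from cobalt to the inner carbon of a bound alkene. C6-H3 forms while Co3-H3 and Co3-C6 turn into an agostic contact. Behind the energies and coordinates stands OrbMol v2, which is a neural network potential; OrbMol v2 approximates ωB97M-V/def2-TZVPD, and a small network taught at that level on similar steps corrected geometries and energies alike.

The drawing leaves several things open, and I put them to you as questions. How does the alkene lie against the hydrogen it is about to take? The alkene starts lined up with the bond from Co3 to H3. Where does the phosphine stand on the metal, and does it keep that place? On Co3, P5 starts opposite H3, and at the end it still stands opposite H3. Does the metal really let go of H3 and C6 once the shift is done? Though it is not drawn, at the end H3 and C6 are still held by Co3, an agostic contact. Which spin state do we deal with on this cobalt? The complex was taken as a singlet throughout.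

Now the shape, point by point, beginning with the atoms that move. C6-H3 is 1.62 Å at the saddle and 1.25 Å in the second minimum. Co3-H3 stands at 1.49 Å in the transition state, against 1.47 Å in the first minimum and 1.61 Å in the second minimum. Co3-C6 comes to 2.12 Å at the saddle point, against 2.18 Å in the first minimum and 2.14 Å in the second minimum. The old alkene and its new tie to the metal come next. C6-C2 goes from 1.37 Å in the first minimum to 1.40 Å at the saddle and to 1.46 Å in the second minimum. Co3-C2 goes from 2.07 Å in the transition structure to 1.98 Å in the second minimum, and the angle C2-Co3-H3 is 88° in the transition state. Last come the ligands that ride along. At the saddle point Co3-P5 measures 2.18 Å; it is 2.20 Å in the first minimum and 2.14 Å in the second minimum. In the first minimum Co3-C1 is 1.77 Å, at the transition state 1.80 Å, in the second minimum 1.81 Å.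

Now the energies, which are what you will quote. Gas-phase electronic energy is meant, measured from the first minimum. Take the forward direction first: it meets a barrier that comes to 2.8 kcal/mol. A single starting conformer underlies the barrier. End minus start comes to -0.5 kcal/mol, and the two count as level. Keep these points beside the figures. In one direction, forward or back, the barrier lies near the error of the method. The electronic energies hold no zero-point energy, and a hydrogen moves in this step.

Finally, the wider picture for anyone working around this cycle. Only this one step of the cycle was computed. Forms with the ligands rearranged were not computed. The trichloroacetamide and the free allyl group are present in the end drawing as at the start. No other reactive group of the molecule was tried. The drawing fixed which carbon ends on cobalt, and the calculation did not choose it.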